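`C1C[N+:4]([O-:5])=[CH:2]C1.FC(F)(F)OC[C:6]#[CH:1]`

Two bonds have to be made in this step, C2-C6 and O5-C1, and none has to be cut outright: `C1C[N+:4]([O-:5])=[CH:2]C1.FC(F)(F)OC[C:6]#[CH:1]>>FC(F)(F)OC[C:6]1=[CH:1][O:5][N:4]2CCC[C@H:2]21`. Two partners stand on the left. One is a five-membered ring in which N4 carries O5 and a formal positive charge, O5 carries the formal negative charge, and N4 is joined to C2 by a double bond; the three other ring atoms are methylene carbons, and C2 bears one hydrogen. The other partner is a terminal alkyne: C1 carries a hydrogen, and C6, triply bonded to C1, carries a methylene group that is linked through oxygen to a trifluoromethyl group.

The step drawn here, read from left to right, is a 1,3-dipolar cycloaddition of a nitrone to an alkyne.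

The reacting atoms are O5, N4 and C2 of the ring partner and C1 and C6 of the alkyne. C2 has to bind C6, and O5 has to bind C1. The drawn structures fix the remaining changes. C2-N4 drops to a single bond, and C6-C1 goes from triple to double. In the product, N4 and O5 carry no formal charge, and C2 is a stereocentre. The side chain stays on C6. The product has two five-membered rings that share one bond.

Open are the height of the barrier and the place of the transition state on the path. For all that comes next, unless the sentence names something else, read every energy as electronic energy at B3LYP-D3(BJ)/def2-SVP in the gas phase and every barrier as measured from the complex of the two partners, and the bond orders are of Wiberg's kind, in the IAO basis.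

The two distances to watch are C2-C6 and O5-C1. In the calculation, at 2% of the stretch of the path in which the bonds change, the electronic energy at B3LYP-D3(BJ)/def2-SVP in the gas phase is 7.3 kcal/mol above the complex of the two partners, with C2-C6 at 2.83 Å (bond order 0.05), O5-C1 at 2.39 Å (0.09).

The path runs in one stage.

How high is the barrier of this step? The calculation gives a barrier of 15.7 kcal/mol above the complex of the two partners, in electronic energy at B3LYP-D3(BJ)/def2-SVP in the gas phase. Beside it stands a barrier of 18.4 kcal/mol above the complex of the two partners, in electronic energy at ωB97M-V/def2-TZVP//B3LYP-D3(BJ)/def2-SVP in the gas phase.

Where on the path does the transition state lie? Judged by how far the bond changes have come at the transition state, 32% on average (under 40% early, over 60% late), the transition state is early; the per cent of the stretch says where it lies on the way, which is another measure.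

The atoms to look at next are again C2 and C6, and O5 and C1. Along the computed path, at 42% of the stretch of the path in which the bonds change, the electronic energy at B3LYP-D3(BJ)/def2-SVP in the gas phase is 15.7 kcal/mol above the complex of the two partners, with C2-C6 at 2.35 Å (bond order 0.28), O5-C1 at 1.94 Å (0.40).

The point at 42% of that stretch is not the path's end: its energy stands 57.5 kcal/mol above the minimum at the product end of the path. The step has a reaction energy of -41.8 kcal/mol between the minima at the two ends of the path, in electronic energy at B3LYP-D3(BJ)/def2-SVP in the gas phase.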